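How high is the barrier that holds the pyrrolidine ring in its place on the carbonyl? The drawing sets out the atoms concerned: `O=C(c1cc(Cl)c(O)cc1O)N1Cc2ccccc2[C@@H:1]1[C:4](=[O:2])[N:3]1[CH2:5]CC[CH2:6]1` Here the carbonyl carbon C4 carries O2, is bonded to C1 of the benzo-fused ring, and is bonded to N3 of the pyrrolidine ring, in which C5 and C6 flank N3. No bond forms or breaks in this step, and the moving part is C4-N3. The motion is a rotation around the carbon-nitrogen bond in a tertiary amide. The side of O2 is held by C6 in the starting form and by C5 in the final form. The source of both energies and geometries is a neural network potential named OrbMol v2.

The forecaster, given the drawing, the type of step and a note on the start, with no number among them, began from the axis. It reasoned that the partial double bond of C4-N3 came from the nitrogen lone pair donating into the carbonyl, and that turning the ring out of the carbonyl plane removed that donation and set most of the barrier. Ring amides of this kind, it judged, hold nitrogen nearly flat and conjugate well, which placed an unhindered case slightly above simple dimethyl amides. It then lowered that estimate for the branched carbon bearing C4, which crowded whichever of C5 or C6 lay opposite O2 and strained the planar start more than the saddle, and for the gas phase, which gave the more polar planar form no polar stabilisation. The electron-poor nitrogen on that branched carbon was thought to alter the carbonyl's demand for donation only a little, and the chlorinated resorcinol part was taken as a remote spectator, its ortho hydroxyl held to the other carbonyl. At the saddle it pictured N3 pyramidalising with its lone pair roughly perpendicular to the carbonyl plane (a mistaken orientation, since in a fully twisted amide the lone pair lies roughly in that plane), C4-N3 stretching to nearly a single bond and C4-O2 shortening slightly, and on that reasoning it committed to a figure for the barrier and another for the axis.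

Barriers count from the first minimum, as gas-phase electronic energy, if nothing else is said. The calculation arrives at a 15.4 kcal/mol barrier in electronic energy. The barrier is that of a single initial conformer. Against that figure, the guess of 16.0 kcal/mol for the barrier in electronic energy proved 0.6 kcal/mol too high. Thermal corrections leave a barrier of 15.2 kcal/mol in free energy (298 K, one atmosphere, Grimme's treatment of low modes). The end minus the start is 0.0 kcal/mol in electronic energy, too little to call one the lower, and the free energy of the step at 298 K comes to 0.1 kcal/mol.

The geometry begins with the axis itself. C4-N3 goes from 1.35 Å through 1.43 Å at the top of the barrier to 1.35 Å. On the axis at the saddle point the forecaster offered 1.45 Å, which is 0.02 Å too long. At the top of the barrier the total of the bond angles around N3 comes to about 335°; it is 360° in the starting form and 360° in the final form. Two torsion angles follow the ring through the motion. At the top of the barrier the torsion angle O2-C4-N3-C6 comes to 70°; it is about 5° in the starting form and about -170° in the final form. At the top of the barrier the torsion angle O2-C4-N3-C5 comes to -52°; it is about -175° in the starting form and about 5° in the final form. At the top of the barrier C6 and C5 straddle the carbonyl plane and lean toward O2. The other bonds at the carbonyl carbon complete the account. In the starting form C4-O2 is 1.22 Å, at the top of the barrier 1.20 Å, in the final form 1.22 Å. C4-C1 reads 1.53 Å at the top of the barrier, against 1.54 Å in the starting form and 1.54 Å in the final form. OrbMol v2 imitates ωB97M-V/def2-TZVPD. One limit on the search remains to be stated. Just one of the two ways over the top was calculated.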